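`[CH:3]#[N+:9][NH-:5].CCO[C:6]#[CH:1]`

Let us start with the bonds. Two new bonds have to be made: C3-C1 forms, and N5-C6 forms. No bond of the drawing is cut outright. Now look at the two molecules that bring these atoms. One partner is `[CH:3]#[N+:9][NH-:5]`, a chain of three heavy atoms with C3 at one end, N9 in the middle carrying the formal positive charge, and N5 at the other end carrying the formal negative charge. The other partner is `CCO[C:6]#[CH:1]`, an alkyne in which C6 bears the ethoxy group and C1 bears only a hydrogen. The product is `CCO[c:6]1[nH:5][n:9][cH:3][cH:1]1`. Count its ring with me: C6, N5, N9, C3, C1, so it is a ring of five atoms, and the ethoxy group still stands on C6, next to the nitrogen that keeps its hydrogen.

What do you want to know about such a ring closure? Where on the path does the transition state lie? How high is it? How far have the two new bonds come at that point? And where do the atoms stand near the product end?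

You need two conventions before any number. For the bonds, by bond order is meant the Wiberg bond order in the IAO basis. For the energies, unless something else is named, an energy here is an electronic energy at B3LYP-D3(BJ)/def2-SVP in the gas phase, and a barrier is counted from the complex of the two partners.

Now walk along the path from the reactant end, and keep your eyes on the two gaps, the one between C3 and C1 and the one between N5 and C6. Where is the top? In the calculation, the transition state lies at 21% of the stretch of the path in which the bonds change. There the reacting atoms form a ring of five atoms. How is that position to be judged? Judged by how far the bond changes have come, the transition state is early. Look at the molecule at this very point: at 21% of the stretch of the path in which the bonds change the electronic energy at B3LYP-D3(BJ)/def2-SVP in the gas phase is 14.1 kcal/mol above the complex of the two partners, with C3-C1 at 2.43 Å (bond order 0.21), N5-C6 at 2.33 Å (0.19). Which of the two contacts has come further here? By the computed bond orders, C3-C1 and N5-C6 are about equally far along at the transition state.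

So how much does the climb cost? The optimised structures give a 14.1 kcal/mol barrier in electronic energy above the complex of the two partners at B3LYP-D3(BJ)/def2-SVP in the gas phase. A single-point energy on the same geometries yields a 13.9 kcal/mol barrier in electronic energy above the complex of the two partners at ωB97M-V/def2-TZVP//B3LYP-D3(BJ)/def2-SVP in the gas phase.

Is there any stop on the way beyond the top? For the profile as a whole, the path has a single stage.

Now go on toward the product end. Watch the same two distances again, and read their bond orders beside the energy. For the closing ring the computed path shows that at 96% of the stretch of the path in which the bonds change the electronic energy at B3LYP-D3(BJ)/def2-SVP in the gas phase is 93.5 kcal/mol below the complex of the two partners, with C3-C1 at 1.50 Å (bond order 1.22), N5-C6 at 1.47 Å (1.12).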